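I have one step to read, and I start with the bonds: `C[C@:7]1(CC#N)[CH:6]=[CH:3][O:1]1>>C/[C:7](CC#N)=[CH:6]\[CH:3]=[O:1]`. O1-C7 breaks. No new bond forms between atoms that were apart. O1-C3 rises to a double bond. C6-C7 rises to a double bond. C3-C6 drops to a single bond. Now I check the ring. O1, C3, C6 and C7 make a four-membered ring on the left, and on the right that ring is gone, with an open chain that ends at O1. C7 carries a methyl group and a cyanomethyl group on both sides. I count the bonds once again and commit. The step drawn here, read from left to right, is a four-electron ring opening of a 2H-oxete.

The structures tell me which bonds change. They give me no energy. The saddle point and the minima on both sides were optimised at B3LYP-D3(BJ)/def2-SVP, and every other level here is a single point on those structures. Three questions, then. How high is the barrier where the structures were optimised? What do the other levels give for it? How far does each of them stand from that first number? Energies are given in electronic energy at B3LYP-D3(BJ)/def2-SVP in the gas phase, unless something else is named, and a barrier is counted from the reactant at its lowest located minimum.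

I begin where the structures were optimised, and the calculation finds a barrier in electronic energy above the reactant at its lowest located minimum at B3LYP-D3(BJ)/def2-SVP in the gas phase that comes to 27.5 kcal/mol. Next is the level that changes only the basis set. Its single point brings a barrier in electronic energy above the reactant at its lowest located minimum at B3LYP-D3(BJ)/6-31G(d)//B3LYP-D3(BJ)/def2-SVP in the gas phase that comes to 26.9 kcal/mol. Then I take the level that changes the functional as well as the basis set. That single point brings a barrier in electronic energy above the reactant at its lowest located minimum at M06-2X/def2-TZVP//B3LYP-D3(BJ)/def2-SVP in the gas phase that comes to 33.8 kcal/mol.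

Now the two sides of the step. I go through the levels in the same order. I write down a reaction energy in electronic energy between the separate, relaxed molecules of the two sides at B3LYP-D3(BJ)/def2-SVP in the gas phase that comes to -25.7 kcal/mol. The next single point carries a reaction energy in electronic energy between the separate, relaxed molecules of the two sides at B3LYP-D3(BJ)/6-31G(d)//B3LYP-D3(BJ)/def2-SVP in the gas phase that comes to -25.5 kcal/mol. The remaining one carries a reaction energy in electronic energy between the separate, relaxed molecules of the two sides at M06-2X/def2-TZVP//B3LYP-D3(BJ)/def2-SVP in the gas phase that comes to -20.3 kcal/mol.

Back to the barrier, for the third question. I hold each single point against the number I began with, one at a time. In the same order of levels, set against B3LYP-D3(BJ)/def2-SVP, B3LYP-D3(BJ)/6-31G(d)//B3LYP-D3(BJ)/def2-SVP moves the barrier, counted from the reactant at its lowest located minimum, by 0.6 kcal/mol, which counts as about the same, both in electronic energy in the gas phase. Then set against B3LYP-D3(BJ)/def2-SVP, M06-2X/def2-TZVP//B3LYP-D3(BJ)/def2-SVP raises the barrier, counted from the reactant at its lowest located minimum, by 6.3 kcal/mol, both in electronic energy in the gas phase.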